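`C[C:5]1=[CH:7][CH:4]=[CH:1]C1.FC(F)C[CH:8]=[O:9]`

Both reactions bring the same aldehyde, `[O:9]=[CH:8]CC(F)F`, to a ring of five carbons with two conjugated double bonds, C5-C7 and C1-C4, and a methylene carbon joining C1 to C5. In both, C8 of the aldehyde bonds to C1 and O9 bonds to C5. The reaction as drawn for the methyl member is `C[C:5]1=[CH:7][CH:4]=[CH:1]C1.FC(F)C[CH:8]=[O:9]>>C[C@:5]12C[C@H:1]([CH:4]=[CH:7]1)[C@@H:8](CC(F)F)[O:9]2`.

Which bonds change? Two bonds form, C1-C8 and C5-O9. C8-O9 drops to a single bond, C1-C4 and C7-C5 drop to single bonds, and C4-C7 rises to a double bond. The reacting atoms form a ring of six atoms at the transition state, exo in both members.

What differs? Only the group on C5: methyl in `C[C:5]1=[CH:7][CH:4]=[CH:1]C1`, methoxycarbonyl in `COC(=O)[C:5]1=[CH:7][CH:4]=[CH:1]C1`. C5 takes on a new bond, and the change sits directly on a reacting atom. What does this change do to the barrier, to the new bond at C5, to the charge there, and to the energy of the step?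

How high is the barrier in each member? Unless something else is named, barriers are counted from the separated molecules and given in electronic energy, in the gas phase, at ωB97M-V/def2-TZVP//B3LYP-D3(BJ)/def2-SVP. In the calculation, from the methyl member to the methoxycarbonyl member the barrier in electronic energy above the separated molecules at ωB97M-V/def2-TZVP//B3LYP-D3(BJ)/def2-SVP in the gas phase goes up by 6.0 kcal/mol, from 16.0 kcal/mol to 22.0 kcal/mol.

Now the transition states, bond by bond. By bond order is meant the Wiberg bond order in the IAO basis, by charge the IAO charge, at B3LYP-D3(BJ)/def2-SVP. The group stands on C5. The bond to ask about is C5-O9, set beside C1-C8: which of the two has come further in each member? In the optimised structures, C1-C8 is further along than C5-O9 at the transition state of the methyl member, and at the transition state of the methoxycarbonyl member, C5-O9 is less advanced than C1-C8.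

What charge sits on the two atoms of C5-O9? The charge on C5 at the transition state of the methyl member, 0.16 e, is more positive than that at the transition state of the methoxycarbonyl member, 0.09 e. On O9, the calculation finds a charge of -0.51 e on O9 at the transition state of the methyl member, beside a charge of -0.49 e on O9 at the transition state of the methoxycarbonyl member.

What of the rest of the saddle point, the charges on C1 and C8 and the evenness of the bond changes? The two members are about the same in the mean share of their change in bond order that the two forming bonds have made, the charge on C1, the charge on C8 and the synchronicity, all at the transition state. And where on the path does it stand? The transition state is central in both members.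

Where does each step end? The two products differ in the group on C5 and in nothing else. The reaction energy in electronic energy between the separate, relaxed molecules of the two sides at ωB97M-V/def2-TZVP//B3LYP-D3(BJ)/def2-SVP in the gas phase for the methyl member, -16.4 kcal/mol, is lower than that for the methoxycarbonyl member, -9.3 kcal/mol.

Last comes the pair of barriers at the level used for the geometries: the barrier in electronic energy above the separated molecules at B3LYP-D3(BJ)/def2-SVP in the gas phase for the methyl member, 12.9 kcal/mol, is lower than that for the methoxycarbonyl member, 19.0 kcal/mol.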